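`COC(=O)[C:1]1=[CH:6][CH:3]=[CH:5]C1.FC(F)(F)[CH:4]=[O:9]>>COC(=O)[C@@:1]12C[C@@H:5]([CH:3]=[CH:6]1)[C@H:4](C(F)(F)F)[O:9]2`

`C[C:1]1=[CH:6][CH:3]=[CH:5]C1.FC(F)(F)[CH:4]=[O:9]>>C[C@@:1]12C[C@@H:5]([CH:3]=[CH:6]1)[C@H:4](C(F)(F)F)[O:9]2`

Taken from left to right as drawn, the one reaction is a hetero-Diels-Alder reaction of a diene with a heterodienophile and so is the other.

Both reactions have the same partner on the left-hand side: C4 carries a trifluoromethyl group and a hydrogen and is double-bonded to O9. The other molecule on that side is in each case a five-membered carbon ring of C1, C6, C3, C5 and one unlabelled methylene carbon, which joins C5 to C1. Its double bonds are C6-C1 and C5-C3, and C3-C6 is the single bond between them. The right-hand side of each reaction is one bicyclic molecule. Its new bonds are C5-C4 and C1-O9. C5-C3, C6-C1 and C4-O9 each drop to a single bond, and C3-C6 rises to a double bond. C1 and C5 are now bridgeheads, linked by three bridges: the methylene carbon, the pair C6 and C3, and the pair O9 and C4. The one group that is changed stands on C1. The methoxycarbonyl member has a methoxycarbonyl group there, attached through its carbonyl carbon, and the methyl member has a methyl group. On the left-hand side this group sits on an atom of the double bond C6-C1. On the right-hand side it sits on the same atom, the bridgehead that carries the new bond C1-O9. In both members it therefore stands directly on an atom whose bonds change.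

The four numbers rest on the structures optimised in the gas phase; neither the kind of energy nor the level changes: each number is an electronic reaction energy at B3LYP-D3(BJ)/def2-SVP; a reaction energy is, for both members, the difference between the separate, relaxed molecules of the two sides, left-hand side subtracted from right-hand side; a difference of 1.0 kcal/mol or less is too close to call; above that, the lower reaction energy is the more negative or less positive one. In the gas phase the methoxycarbonyl member shows a reaction energy of -12.1 kcal/mol, the methyl member one of -20.9 kcal/mol; the methyl member's reaction energy is the lower of the two, by 8.8 kcal/mol. In a conductor-like polarizable continuum model of toluene the reaction energy of the methoxycarbonyl member is -11.3 kcal/mol and that of the methyl member -20.2 kcal/mol; the methyl member's reaction energy is the lower of the two, by 8.9 kcal/mol. The difference, the methyl member's reaction energy less the methoxycarbonyl member's, is what a formal exchange would cost or give: the methyl member's reaction forwards together with the methoxycarbonyl member's backwards. Between the gas phase and the conductor-like model of toluene the shifts in reaction energy are +0.8 kcal/mol for the methoxycarbonyl member, +0.7 kcal/mol for the methyl member; with its sign, the difference is -8.8 kcal/mol before and -8.9 kcal/mol after the change, 0.1 kcal/mol apart. Within the class (479 counted pairs from 470 reactions), the median shift of a reaction energy is 1.1 kcal/mol in size, the median change of a difference 0.3 kcal/mol; eight in ten differences change by 0.7 kcal/mol or less; ranking is possible in the gas phase for 337 pairs: in the conductor-like model of toluene the ranking comes out the same in 324, opposite in none, too close to call in 13; this pair was itself counted. In the case of one more pair from this class, estimate the difference in the conductor-like model of toluene by the one in the gas phase; eight times out of ten the two lie within 0.7 kcal/mol; the ranking is kept in 324 of 337 ranked pairs; the 0.3 kcal/mol of a difference compares with 1.1 kcal/mol for a reaction energy on its own: at least double; the counts compare one setting with the other and give no verdict on the continuum model. For this pair the rule is off by 0.1 kcal/mol, a miss within the 0.7 kcal/mol that covers eight pairs in ten; in the gas phase as in the conductor-like model of toluene, the lower reaction energy belongs to the methyl member.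

How often such an estimate holds was counted on some computed cases of the class; for further cases it may hold less often.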